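`CN1[CH2:4][C:7](c2ccc(Cl)cc2)=[C:2](C)[CH2:6]1`

H4-H6, H4-C4 and C6-H6 are the bonds to be made and broken in `CN1[CH2:4][C:7](c2ccc(Cl)cc2)=[C:2](C)[CH2:6]1>>Cn1[cH:4][c:7](-c2ccc(Cl)cc2)[c:2](C)[cH:6]1.[H][H]`. As drawn, from left to right, this step is a loss of dihydrogen from a five-membered ring (a 1,4-elimination across the ring).

Which molecule carries these bonds? The reactant has a five-membered ring of one nitrogen and four carbons: C4, C7, C2 and C6. The nitrogen bears a methyl group and is bonded to C4 and to C6. The ring holds one double bond, C7-C2, which lies opposite the nitrogen.

What sits at the reacting atoms? C4 and C6 are ring methylene carbons, each with two hydrogens. H4 is one of the pair on C4, and H6 is one of the pair on C6. C4 is bonded to the nitrogen and to C7, and C6 is bonded to the nitrogen and to C2. C7 bears a phenyl ring with a chlorine in the para position. C2 bears a methyl group. Neither C7 nor C2 has a hydrogen of its own.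

Which bonds change? H4-C4 breaks, and C6-H6 breaks. H4-H6 forms as the one new bond, between two hydrogens that start on different carbons. Three ring bonds change their order as well: C4-C7 rises to a double bond, C2-C6 rises to a double bond, and C7-C2 drops to a single bond. The two bonds from the ring carbons to the nitrogen stand on neither list of changes, and the methyl and chlorophenyl groups stay on their carbons.

What comes out? The organic product is a pyrrole, with one hydrogen each on C4 and C6. The second product is dihydrogen, made of H4 and H6.

Both barriers count from the reactant at its lowest located minimum, at B3LYP-D3(BJ)/def2-SVP, with geometries and harmonic frequencies of that level, as an ideal gas at 298.15 K and 1 atm; in this class one molecule passes through the saddle point. From electronic to Gibbs free energy a barrier adds three changes: zero-point energy, thermal enthalpy, and entropy times minus the temperature. In electronic energy 45.7 kcal/mol, in free energy 41.5 kcal/mol: this reaction's correction comes to -4.2 kcal/mol. 159 reactions counted for the class: a median correction of -4.1 kcal/mol, four in five between -4.8 kcal/mol and -3.7 kcal/mol; here it lies inside that range. For a further reaction of the class: its electronic barrier less 4.1 kcal/mol, margin 0.7 kcal/mol: enough in at least four of five counted reactions. Here: 41.6 kcal/mol with the median correction, 41.5 kcal/mol by the calculation: 0.1 kcal/mol apart, inside the margin.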